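Start with the anion `O=[C:9]([CH3:7])[N-:5][O:6][C:3](=O)c1ccccn1`. The negative charge sits on N5, and N5 has two neighbours. One is C9, the carbonyl carbon of an acetyl group, which also carries the methyl carbon C7. The other is O6, and O6 is bonded to C3, a second carbonyl carbon. C3 sits on a pyridine ring, on the ring carbon next to the ring nitrogen. So the charged nitrogen has a methyl-bearing carbonyl on one side and an acylated oxygen on the other.

The step as drawn is `O=[C:9]([CH3:7])[N-:5][O:6][C:3](=O)c1ccccn1>>O=[C:9]=[N:5][CH3:7].O=[C:3](c1ccccn1)[O-:6]`. The step drawn here, read from left to right, is a Lossen rearrangement of an O-acyl hydroxamate anion to an isocyanate and a carboxylate ion. Reading the two sides against each other, C7-N5 forms, while C7-C9 and N5-O6 break. C9-N5 rises to a double bond. The methyl group ends up on nitrogen, and O6 departs with C3 as the carboxylate ion.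

A methyl carbon has to change partners here, so how high is the climb to the saddle point? And when someone quotes "the barrier" of this step, which number do they mean? Each way of counting gives its own figure for one and the same saddle point.

Some ground rules come first: energies are given in electronic energy at ωB97M-V/def2-TZVP//B3LYP-D3(BJ)/ma-def2-SVP (with p functions on hydrogen) in a conductor-like polarizable continuum model of water, unless something else is named, and a barrier is counted from the reactant at its lowest located minimum; the geometries were optimised in that medium too. The bare figure for this step is a 28.4 kcal/mol barrier in electronic energy above the reactant at its lowest located minimum at ωB97M-V/def2-TZVP//B3LYP-D3(BJ)/ma-def2-SVP (with p functions on hydrogen) in a conductor-like polarizable continuum model of water. With zero-point motion included, the step has a 25.6 kcal/mol barrier in electronic energy with zero-point energy above the reactant at its lowest located minimum at ωB97M-V/def2-TZVP//B3LYP-D3(BJ)/ma-def2-SVP (with p functions on hydrogen) in a conductor-like polarizable continuum model of water. Moving on to enthalpy, the calculation has a 26.2 kcal/mol barrier in enthalpy above the reactant at its lowest located minimum at ωB97M-V/def2-TZVP//B3LYP-D3(BJ)/ma-def2-SVP (with p functions on hydrogen) in a conductor-like polarizable continuum model of water.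

The free energy of activation is the difference in Gibbs free energy between the saddle point and the reactant, the quantity a rate constant depends on. The harmonic treatment places it at a 23.9 kcal/mol barrier in free energy (harmonic, 1 atm) above the reactant at its lowest located minimum at ωB97M-V/def2-TZVP//B3LYP-D3(BJ)/ma-def2-SVP (with p functions on hydrogen) in a conductor-like polarizable continuum model of water. Handling the low modes after Grimme gives a 24.6 kcal/mol barrier in free energy (low modes after Grimme, 1 atm) above the reactant at its lowest located minimum at ωB97M-V/def2-TZVP//B3LYP-D3(BJ)/ma-def2-SVP (with p functions on hydrogen) in a conductor-like polarizable continuum model of water. Now the standard state. The harmonic treatment here yields a 23.9 kcal/mol barrier in free energy (harmonic, 1 M) above the reactant at its lowest located minimum at ωB97M-V/def2-TZVP//B3LYP-D3(BJ)/ma-def2-SVP (with p functions on hydrogen) in a conductor-like polarizable continuum model of water. The Grimme treatment yields a 24.6 kcal/mol barrier in free energy (low modes after Grimme, 1 M) above the reactant at its lowest located minimum at ωB97M-V/def2-TZVP//B3LYP-D3(BJ)/ma-def2-SVP (with p functions on hydrogen) in a conductor-like polarizable continuum model of water.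

What do other functionals make of the same structures? With the saddle point and the minima on both sides kept as optimised at B3LYP-D3(BJ)/ma-def2-SVP (with p functions on hydrogen), the barrier in electronic energy above the reactant at its lowest located minimum in a conductor-like polarizable continuum model of water comes to 27.1 kcal/mol at B3LYP-D3(BJ)/ma-def2-SVP (with p functions on hydrogen), 27.9 kcal/mol at PBE0-D3(BJ)/def2-TZVP, 28.0 kcal/mol at ωB97X-D/def2-TZVP and 28.4 kcal/mol at ωB97M-V/def2-TZVP.

And where does the step lead? The path ends on a -31.5 kcal/mol reaction energy in electronic energy between the minima at the two ends of the path at ωB97M-V/def2-TZVP//B3LYP-D3(BJ)/ma-def2-SVP (with p functions on hydrogen) in a conductor-like polarizable continuum model of water. The same two minima carry a -35.1 kcal/mol reaction energy in electronic energy between the minima at the two ends of the path at B3LYP-D3(BJ)/ma-def2-SVP (with p functions on hydrogen) in a conductor-like polarizable continuum model of water.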